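`CC(C)/[CH:9]=[S+:1]/[O-:7].COC(=O)[CH:2]=[CH2:3]`

Good morning, everyone. Start with the ring of five reacting atoms at the saddle point: C9, S1, O7, C3 and C2, in that order round the ring. Where do these atoms come from? Here is the reaction as drawn: `CC(C)/[CH:9]=[S+:1]/[O-:7].COC(=O)[CH:2]=[CH2:3]>>COC(=O)[C@H:2]1[C@@H:9](C(C)C)[S:1][O:7][CH2:3]1`. Three of them, C9, S1 and O7, form a chain in `CC(C)/[CH:9]=[S+:1]/[O-:7]`, and you can read that chain straight off the drawing. C9 carries one hydrogen and an isopropyl group, and it is double-bonded to S1. S1 bears a formal plus charge, and O7, at the end of the chain, bears a formal minus charge. The other two atoms, C2 and C3, are the alkene carbons of `[CH2:3]=[CH:2]C(=O)OC`. C2 carries the ester group and one hydrogen, and C3 is the methylene end.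

Now turn to the product. What do you find in `COC(=O)[C@H:2]1[C@@H:9](C(C)C)[S:1][O:7][CH2:3]1`? Walk round it atom by atom. C2 still bears the ester group, and it is now bonded to C9, which still bears the isopropyl group. C3 is now bonded to O7. So each end of the chain has bonded to one alkene carbon: C9-C2 is a new bond, and O7-C3 is a new bond. Which carbon goes to which end? The drawing tells you: the ester-bearing carbon goes to C9, and the methylene end goes to O7. What gives way? C9-S1 drops to a single bond, and C2-C3 drops to a single bond. S1-O7 is drawn single on both sides of the arrow. The product carries no formal charges. The isopropyl group and the ester group stand outside the ring of reacting atoms, and their own bonds stay as drawn. The transition state of this step is endo, with the ester carbonyl group s-cis to the reacting C2-C3 double bond. How high is its barrier?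

Energies are electronic, at B3LYP-D3(BJ)/def2-SVP; the barrier is counted from the complex of the two partners; each number in a solvent rests on single points at the gas-phase geometries and is set against the gas phase; 0.5 kcal/mol or less counts as about the same. The calculation finds a barrier of 11.5 kcal/mol in the gas phase. For acetonitrile, the conductor-like model raises the barrier by 0.9 kcal/mol; SMD raises it by 0.6 kcal/mol. For toluene, the conductor-like model raises the barrier by 0.5 kcal/mol; SMD raises it by 0.3 kcal/mol: both count as about the same as in the gas phase. In the conductor-like model the barrier comes out about the same in acetonitrile and in toluene: 0.4 kcal/mol apart. The charges are IAO charges. The labelled atoms, as drawn, are C9, S1, O7, C2 and C3: C9-C2 and O7-C3 form between them, while C9-S1 and C2-C3 each drop to a single bond. Signs aside, the labelled atoms bear 0.49 e less charge at the transition state than at the reactant end of the path. Take 100 steps computed alike whose labelled atoms bear over 0.10 e less charge, signs aside, at the transition state: acetonitrile in the conductor-like model lowers the barrier in 31 of them, leaves it about the same in 35 and raises it in 34; this step is among the 34 with the higher barrier; in SMD acetonitrile raises this step's barrier. Oxidised sulfur needs a larger basis than def2-SVP. On the same geometries the more reliable ωB97M-V/def2-TZVP gives this step a gas-phase barrier of 19.6 kcal/mol.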